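How high is the barrier when this azide adds to this alkyne, and how far apart are the reacting atoms at the saddle point?

Let us begin with the drawn structures: `[C@@H]1(c2ccccc2)N2[C@H]([C@](SC)(C[C:7]#[CH:8])CC[C@@H]2[C@H](CC1)C)O.[N+:4](=[N:5]C1CCCCC1)=[N-:3]>>[c:7]1(C[C@]2([C@@H](N3[C@@H]([C@@H](C)CC[C@@H]3c3ccccc3)CC2)O)SC)[n:3][n:4][n:5]([cH:8]1)C1CCCCC1`. On the left stand two molecules. In the substrate, C7 and C8 are the two carbons of a triple bond, and C8 is the terminal carbon, bearing a hydrogen. C7 is joined to a methylene group, which sits on a ring carbon that also bears a methylthio group. The second molecule is the cyclohexyl azide, with three nitrogens in a row: N5 bears the cyclohexyl ring, N4 is the central nitrogen, and N3 is the terminal one. On the right, C8-N5 and C7-N3 are new bonds, and C7, C8, N5, N4 and N3 make up the triazole ring.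

The drawing shows a cycloaddition of an azide to a terminal alkyne that gives the 1,4-triazole.

A blind forecast came first, and it is worth walking through. The forecaster was shown the structures, the bonds that change, the method and the questions, but no number. The forecaster judged the alkyne to be unactivated, with only a methylene group as its substituent. The forecaster reasoned that the sulfur and the hydroxy amine rings would sit too far off to add more than a small pull. The forecaster expected a reaction like that of a simple alkyl azide with an alkyl alkyne. It reasoned that both partners would need considerable bending, and that orbital interaction would repay this cost only partly. The forecaster thought that part of the contact between the partners would be lost at the transition state, and that this would add to the barrier. From these costs the forecaster inferred a value for the barrier. The forecaster reasoned that the terminal carbon C8 could approach N5 closely. It expected C7-N3 to be the longer of the forming bonds, with C7 carrying its chain beside a quaternary centre. The forecaster inferred a value for each length.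

Now we can compare that with the calculation.

Both geometries and energies were taken from a neural network potential named OrbMol v2. The potential approximates ωB97M-V with def2-TZVPD. Geometries and energies both include a correction from a small network taught on similar steps at the potential's target DFT level.

Barriers are counted from the two partners' complex, in gas-phase electronic energy.

For the step as drawn, the computation yields an activation barrier of 25.9 kcal/mol. The blind forecast of 23.0 kcal/mol for the barrier was 2.9 kcal/mol too low. The reaction as a whole carries a -66.4 kcal/mol reaction energy from one end of the path to the other. One conformer and arrangement of the partners was followed, and a lower one may exist.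

Turn now to the transition state. GFN2-xTB provided charges and Wiberg bond orders. The two new bonds show a C8-N5 bond order of 0.27 at the transition state and a C7-N3 bond order of 0.27. In the alkyne unit the computed structure shows a C8-C7 bond order of 2.58, and the azide unit has an N5-N4 bond order of 1.46 and an N4-N3 bond order of 2.09.

For comparison, look at the product, which has C8-N5 measuring 1.35 Å at the end of the path and a C7-N3 distance of 1.36 Å at the path's end.

That brings us to your second question, the distances at the saddle point. The computed structure shows a C8-N5 distance of 2.11 Å at the transition state. The guess of 2.10 Å for C8-N5 lay 0.01 Å too short. The other new bond comes with a C7-N3 distance of 2.15 Å at the transition state. The guess of 2.24 Å for C7-N3 turned out 0.09 Å too long.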